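`COC(=O)CC[C@@:8]1(F)[N:5]=[N:3]1`

Start at C8 in the reaction as drawn, `COC(=O)CC[C@@:8]1(F)[N:5]=[N:3]1>>COC(=O)CC[C:8]F.[N:5]#[N:3]`. That carbon carries a fluorine atom and a chain in which two methylene groups separate it from the carbonyl carbon of a methyl ester, and it carries no hydrogen. As drawn, from left to right, this step is a loss of dinitrogen from a diazirine to a carbene.

The left side is one molecule, `COC(=O)CC[C:8]1(F)[N:5]=[N:3]1`, and its reacting part is a three-membered ring made of C8, N5 and N3. Neither ring nitrogen bears a substituent of its own, and each is bonded only to C8 and to the other nitrogen. The right side is two molecules. One is the carbene `COC(=O)CC[C:8]F`, in which C8 is drawn with two bonds, one to fluorine and one to the chain. The other is dinitrogen, `[N:5]#[N:3]`, made of N5 and N3.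

Reading across the arrow, C8-N5 breaks and C8-N3 breaks in the same step, and the ring is gone. N5-N3 is drawn as a double bond on the left and a triple bond on the right. No bond appears between atoms that were apart on the left, and neither side has a formal charge drawn on any atom.

Both reaction energies are differences between the separate, relaxed molecules of the two sides, product side less reactant side; everything here is at B3LYP-D3(BJ)/def2-SVP in the gas phase, the geometries and harmonic frequencies too; throughout this class one molecule becomes two. This step's reaction energy is 13.4 kcal/mol in electronic energy and 9.0 kcal/mol with zero-point energy: a correction of -4.4 kcal/mol. Zero-point energy is what vibrations hold even at absolute zero; two molecules made from one have fewer vibrations together than the one had. Over all 8,144 computed steps in which one molecule becomes two, whatever their class, none larger than 24 non-hydrogen atoms, around a median of -3.8 kcal/mol, four in five of the corrections lie from -5.0 kcal/mol to -2.4 kcal/mol; a step of an unknown class can go by this: take 3.8 kcal/mol off its electronic reaction energy, give or take 1.4 kcal/mol. For the 107 steps counted in this class alone the correction has a median of -4.1 kcal/mol and spans -4.4 kcal/mol to -3.2 kcal/mol in four cases of five; the step told here stands at the lower end of that range. On a further step of the class the estimate of the reaction energy with zero-point energy is its electronic reaction energy less 4.1 kcal/mol, give or take 0.9 kcal/mol, that range's farthest reach from its median; both margins are on the correction between the two kinds of energy, neither on the level's own error. Worked on this step, the rule by the count of molecules gives 9.6 kcal/mol; computed: 9.0 kcal/mol; 0.6 kcal/mol apart, inside the count's margin of 1.4 kcal/mol. The class's rule on this step: 13.4 kcal/mol less 4.1 kcal/mol gives 9.3 kcal/mol, 0.3 kcal/mol from the computed 9.0 kcal/mol, inside the class's margin of 0.9 kcal/mol; of the two the class's rule lands nearer. B3LYP-D3(BJ)/def2-SVP puts this step's electronic reaction energy too high: on the same geometries ωB97M-V/def2-TZVP gives +7.2 kcal/mol.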